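`Clc1cccc(/[CH:2]=[CH:7]\[CH2:4][O:9][CH:3]=[CH2:6])c1>>Clc1cccc([C@@H:2]([CH2:6][CH:3]=[O:9])[CH:7]=[CH2:4])c1`

`N#CC/[CH:2]=[CH:7]\[CH2:4][O:9][CH:3]=[CH2:6]>>N#CC[C@@H:2]([CH2:6][CH:3]=[O:9])[CH:7]=[CH2:4]`

Read from left to right, both reactions drawn here are of one class: each is a Claisen-type [3,3]-sigmatropic rearrangement of an allyl vinyl or allyl aryl ether, sulfide or amine.

The single change between the two structures is the group on C2: the 3-chlorophenyl member carries there a benzene ring, bonded through a ring carbon and bearing a chlorine atom at the meta position, and the cyanomethyl member carries a methylene unit that bears a cyano group. The rest of the two reactants is identical. Each molecule is an ether in which O9 joins a vinyl unit, made of C3 and C6, to an allyl unit, in which C4 is bonded to C7 and a double bond links C7 and C2. In both reactions C6-C2 forms and O9-C4 breaks. C3-O9 and C4-C7 each rise to a double bond, while C6-C3 and C7-C2 each drop to a single bond. The reacting atoms form a ring of six atoms at the transition state, with a chair shape. The varied group stands directly on C2, an atom that gains a bond. Each product is an aldehyde, with O9 doubly bonded to C3 and C6 as the methylene link between C3 and C2. In each product C2 is a stereocentre that bears hydrogen, the varied group, C6 and a new vinyl group made of C7 and C4.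

Both members' barriers are counted from the reactant at its lowest located minimum; the energies at both levels rest on the geometries optimised at B3LYP-D3(BJ)/def2-SVP; electronic energy and the gas phase apply to every barrier here; which barrier is the lower is said only for gaps over 1.0 kcal/mol. At B3LYP/def2-SVP the barrier is 34.4 kcal/mol for the 3-chlorophenyl member and 31.6 kcal/mol for the cyanomethyl member; the cyanomethyl member's is the lower by 2.8 kcal/mol. For the 3-chlorophenyl member the barrier at B3LYP-D3(BJ)/def2-SVP is 30.6 kcal/mol, for the cyanomethyl member it is 27.8 kcal/mol; the cyanomethyl member's is the lower by 2.8 kcal/mol. Between B3LYP/def2-SVP and B3LYP-D3(BJ)/def2-SVP the two barriers move by -3.8 kcal/mol (the 3-chlorophenyl member) and -3.8 kcal/mol (the cyanomethyl member); the gap, the cyanomethyl member's barrier less the 3-chlorophenyl member's, stays at -2.8 kcal/mol: unchanged to the tenth. Among 1,500 counted pairs that 1,538 reactions of the class form, the same change of level moves a barrier by 3.3 kcal/mol in the median and a pair's gap by 0.5 kcal/mol, sizes without sign; eight of ten gaps move by 1.0 kcal/mol or less; of the 877 pairs whose gap is called at B3LYP/def2-SVP, the order at B3LYP-D3(BJ)/def2-SVP is the same in 732, the reverse in none and too close to call in 145; the count takes in this pair too. Should a further pair of this class come up, carry the gap over from B3LYP/def2-SVP to B3LYP-D3(BJ)/def2-SVP unchanged and allow 1.0 kcal/mol, which covers eight cases of ten; the barriers themselves move at least twice as far: 3.3 kcal/mol in the median against 0.5 kcal/mol; how true either level is lies outside these numbers. With 0.0 kcal/mol, the move of this pair's gap lies within the allowance of 1.0 kcal/mol; the cyanomethyl member has the lower barrier at B3LYP/def2-SVP and at B3LYP-D3(BJ)/def2-SVP alike: the order holds.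

How often such an estimate holds was counted on some computed cases of the class; for further cases it may hold less often.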